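What sits on the reacting atoms? In the alkene partner `C/[CH:2]=[CH:5]\N`, C2 carries a methyl group and C5 carries an amino group, and the two carbons are drawn with a double bond between them. In the other partner `[H]/N=[CH:1]\[NH2:4]`, C1 is double-bonded to an imine nitrogen and single-bonded to the amino nitrogen N4. The product is one molecule, `[H]/N=[CH:1]\[C@@H:5](N)[C@@H:2](C)[NH2:4]`.

Which bonds have to change? Setting reactants and product side by side, C5-C1 forms, C2-N4 forms and N4-C1 breaks. C5-C2 drops to a single bond. The atoms C1, N4, C2 and C5 make up a ring of four atoms at the transition state.

What would one expect from the structures alone? The forecaster reasoned that a ring of four reacting atoms is an unfavourable arrangement, so the barrier should be high. It reasoned that the polarisation of the two partners would give some relief, so the guessed barrier was not extreme. The forecaster mistakenly pictured C5 as the nucleophilic carbon, fed by its amino group (in an enamine the nucleophilic carbon is the far one, here C2), and it pictured C1 as the electrophilic carbon. The forecaster concluded that the carbon-carbon contact would be the further developed of the two new bonds. In the forecaster's mistaken view C2 would become electrophilic only once the nitrogen on C5 had taken up positive charge (such an iminium is in fact electrophilic at C5). The forecaster therefore expected a long contact between C2 and N4, and it expected a clearly shorter one between C5 and C1.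

How long are the three bonds at the saddle point? The calculation gives 1.77 Å for C5-C1 and 1.98 Å for C2-N4 and 1.54 Å for N4-C1 at the transition state. On the carbon-carbon distance: the forecast of 2.00 Å for C5-C1 is 0.23 Å longer than the calculated value. On the carbon-nitrogen distance: the forecast of 2.30 Å for C2-N4 is 0.32 Å longer than the calculated value.

How far has each bond come? A word on terms: by bond order is meant the Wiberg bond order in the IAO basis, by charge the IAO charge, at B3LYP-D3(BJ)/def2-SVP on the data set's geometries. The calculation gives a bond order of 0.63 for C5-C1 at the transition state and a bond order of 0.46 for C2-N4. The bond that is given up shows a bond order of 0.84 for N4-C1, and the former double bond shows a bond order of 1.17 for C5-C2. In shares of the change: C5-C1 has made 65% of its change in bond order, and C2-N4 has made 45% of its change in bond order. For the breaking bond, N4-C1 has made 29% of its change in bond order. On the two new bonds: the blind forecast that C5-C1 would be further along than C2-N4 at the transition state holds: at the transition state, C5-C1 is further along than C2-N4.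

Where does the saddle point stand between the two sides? The calculation finds that on average the three forming and breaking bonds stand at 46% of their change in bond order at the transition state, and this is a central transition state.

How is the charge spread over the four ring atoms? The calculation gives a charge of 0.10 e on C1 at the transition state and a charge of -0.44 e on N4. On the alkene carbons it gives a charge of 0.01 e on C2 and a charge of -0.09 e on C5.

How high is the barrier? For the energies, the level is B3LYP-D3/TZVP in the gas phase and the energies are given in electronic energy, unless something else is named; a barrier is counted from the separate reactants, each as the data set optimised it on its own. The RGD1 data set reports no path followed from this saddle point at a DFT level; it assigned the saddle point to this reaction with a trained classifier; the energies, at B3LYP-D3/TZVP, are the set's own, and the bond orders and charges are ours, at B3LYP-D3(BJ)/def2-SVP on the set's geometries. The calculation gives a barrier in electronic energy at B3LYP-D3/TZVP in the gas phase (above the separate reactants, each as the data set optimised it on its own) that comes to 63.8 kcal/mol. On the barrier height: the blind forecast of 37.0 kcal/mol for the barrier in electronic energy at B3LYP-D3/TZVP in the gas phase (above the separate reactants, each as the data set optimised it on its own) lies 26.8 kcal/mol under the calculated value.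

How do the two sides compare, and what does the way back cost? The calculation gives a reaction energy of -6.2 kcal/mol in electronic energy at B3LYP-D3/TZVP in the gas phase (between the molecules of the two sides, each as the data set optimised it on its own). For the back reaction it gives a reverse barrier of 70.0 kcal/mol in electronic energy at B3LYP-D3/TZVP in the gas phase (above the product as the data set optimised it on its own).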